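Where along its path does the saddle point of this step lie, and how does that place it among steps of its own class?

Let us begin at the reactant end of the path, before any bond has started to change, with the reaction as drawn: `CC[C@@H]1C[N:3]([Si:1](C)(C)C)[C:2]1=[O:9]>>CC[C@@H]1C[N:3]=[C:2]1[O:9][Si:1](C)(C)C`.

The step drawn here, read from left to right, is a 1,3-shift of a silyl group from nitrogen to oxygen.

Take the left-hand molecule atom by atom. It is built on a four-membered ring of three carbons and one nitrogen, and it carries no formal charge. Going round that ring, you meet a carbon bearing a hydrogen and an ethyl group, then a methylene carbon, then the nitrogen, then a carbonyl carbon, which closes back onto the carbon with the ethyl group.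

Now put the labels on. The ring nitrogen is N3 and the carbonyl carbon is C2, and O9 is the oxygen doubly bonded to C2. N3 has three neighbours: the ring methylene, C2 and Si1. Si1 is the silicon of a trimethylsilyl group, and it bears three methyl groups beside its bond to N3. O9 has C2 as its sole neighbour. C2 has three neighbours: N3, O9 and the ring carbon with the ethyl group. N3 and O9 are therefore both bonded to C2, and the silicon moves between these two neighbours of one carbon.

Next, read what has to change. Si1-O9 forms as a new bond, and Si1-N3 breaks. That is one bond made and one bond lost. The two remaining changes lie on either side of C2: N3-C2 rises to a double bond, and C2-O9 drops to a single bond.

The right-hand molecule is then easy to read. The same four-membered ring is there, with its ethyl group and its methylene in their drawn places, and the stereocentre is drawn alike on both sides. N3 now has two neighbours, the ring methylene and C2, and it bears no silicon. O9 now links C2 to Si1, and Si1 keeps its three methyl groups. This molecule also carries no formal charge.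

Energies are electronic, at B3LYP-D3(BJ)/def2-SVP in the gas phase, counted from the minimum at the reactant end of the path; how far a bond has come means the share made of its change in Wiberg bond order between the path's two ends. 38.8 kcal/mol is the barrier, +12.5 kcal/mol the reaction energy. The saddle point has Si1-O9 at 2.07 Å (bond order 0.37) and Si1-N3 at 2.14 Å (bond order 0.42). On the mean the two forming and breaking bonds have come 51% of their way at the saddle point; the 46 steps of its class computed alike show a median of 51%, eight of ten between 48% and 55%: this step lies inside that span. These steps split at their median reaction energy, +9.2 kcal/mol: the less uphill half has its saddle points at a median of 49%, the other half at 53%: in this class the bonds have come less far at the saddle points of the less uphill steps; this step is of the more uphill half. Beside two other classes computed alike, from the most downhill on, each with its median reaction energy and the median of how far the bonds have come at its saddle points: 165 steps of the kind a Curtius rearrangement: -47.7 kcal/mol, 35%; 434 steps of the kind a 1,3-dipolar cycloaddition of an azide to an alkene: -21.0 kcal/mol, 35%; this step's own class, 46 steps: +9.2 kcal/mol, 51%. In this step's class the bonds have come within 4 points of the class's median in eight of ten or more of the steps: so much to allow for on a next step of the class; less far the less uphill that next step is. At the more reliable ωB97M-V/def2-TZVP the median reaction energy for the Curtius rearrangement would be about -56 kcal/mol in place of -47.7 kcal/mol.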